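Which groups sit on the reacting atoms of `[N-:5]=[N+:8]=[O:6].CCO[CH:4]=[C:1](C)C>>CCO[C@H:4]1[N:5]=[N:8][O:6][C:1]1(C)C`? C4 of the alkene carries an ethoxy group and one hydrogen, and its partner C1 carries two methyl groups. In the other reactant, N5 and O6 are the two ends of a three-atom chain with N8 at its centre. The step drawn here, read from left to right, is a 1,3-dipolar cycloaddition of nitrous oxide to an alkene.

What is each molecule? The left side holds nitrous oxide, drawn with a formal negative charge on N5 and a formal positive charge on N8, and an alkene whose double bond joins C1 and C4. The ethoxy group is attached to C4 through its oxygen. The right side holds a single molecule, a five-membered ring running C4, N5, N8, O6, C1 and back to C4. It bears no formal charges, and C4 is drawn as a stereocentre.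

Which bonds are new on the product side? There are two, O6-C1 and N5-C4. O6 ends on the carbon with the two methyl groups, and N5 on the carbon with the ethoxy group.

Which bonds are gone? The double bonds C1-C4 and O6-N8 are gone: each drops to a single bond.

One set of geometries, optimised at B3LYP-D3(BJ)/def2-SVP, serves both levels; reaction energies are differences between the separate, relaxed molecules of the two sides; electronic energies in the gas phase are used throughout. From B3LYP/def2-SVP to B3LYP-D3(BJ)/def2-SVP this step's reaction energy goes from -3.7 kcal/mol to -8.9 kcal/mol: the reaction energy shifts by -5.2 kcal/mol. In this class, with 284 steps counted, the median shift is -5.0 kcal/mol and eight of ten fall between -6.1 kcal/mol and -4.0 kcal/mol; among those counted, this step lies inside that span. With a further step of this class in hand, its reaction energy at B3LYP/def2-SVP less 5.0 kcal/mol stands for the one at B3LYP-D3(BJ)/def2-SVP, allowing 1.1 kcal/mol (how far that span reaches from its median); it is the shift's spread that the margin measures: how near either level comes to the true value is another matter. This step by the rule: -3.7 kcal/mol less 5.0 kcal/mol comes to -8.7 kcal/mol; at B3LYP-D3(BJ)/def2-SVP the calculation gives -8.9 kcal/mol, a gap of 0.2 kcal/mol, inside the margin; if the 5.0 kcal/mol is left out, the gap comes to 5.2 kcal/mol.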